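`CCC(=O)[C:3]1=[CH:7][C:6](=O)[C:1](=[O:2])[O:9]1`

The reactant is a five-membered ring of four carbons and one oxygen, and it carries a propanoyl side chain. In the labelled structure, that side chain sits on C3, which is doubly bonded to C7. C6 carries a ketone oxygen, C1 next to it carries the carbonyl oxygen O2, and O9 closes the ring between C1 and C3. As drawn, the step reads `CCC(=O)[C:3]1=[CH:7][C:6](=O)[C:1](=[O:2])[O:9]1>>CCC(=O)[C:3]([CH:7]=[C:6]=O)=[O:9].[C-:1]#[O+:2]`.

The step drawn here, read from left to right, is a loss of carbon monoxide from a furan-2,3-dione to an alpha-oxoketene.

Two bonds break, O9-C1 and C1-C6, and no bond forms. C1 and O2 depart as carbon monoxide. O9-C3 and C6-C7 each rise to a double bond and C1-O2 rises to a triple bond, while C7-C3 drops to a single bond. Bond orders are Wiberg bond orders in the IAO basis.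

From the structures alone, the forecaster reasoned that a bond between two carbonyl carbons should be intrinsically weak. It argued that C1-C6 could stretch with O9 still holding C1. The forecaster expected O9-C1 to release only once the carbon-carbon bond had largely gone. It concluded that C1-C6 would change before O9-C1. It expected one stage through one transition state, with no intermediate. The forecaster reasoned that the bonds would have to be substantially broken before any stabilisation of the product side appeared. It concluded that the transition state would be late. The forecaster judged the barrier by the cost of breaking a ring carbon-carbon bond with limited electronic assistance.

Unless something else is named, an energy here is an electronic energy at B3LYP-D3(BJ)/def2-SVP in the gas phase, and a barrier is counted from the minimum at the reactant end of the path. The path is followed here through the two ring bonds at C1. For O9-C1 and C1-C6, 24% into the stretch of the path in which the bonds change, the electronic energy at B3LYP-D3(BJ)/def2-SVP in the gas phase stands at 18.7 kcal/mol above the minimum at the reactant end of the path; O9-C1 is 1.82 Å long (bond order 0.50), C1-C6 is 1.74 Å long (0.71).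

Where on the path does the transition state lie? The transition state lies at 46% of the stretch of the path in which the bonds change. The blind forecast that the transition state would be late holds: judged by how far the bond changes have come, the transition state is late.

For the height of this saddle point, the calculation gives a barrier in electronic energy above the minimum at the reactant end of the path at B3LYP-D3(BJ)/def2-SVP in the gas phase that comes to 24.4 kcal/mol. Beside it stands a barrier in electronic energy above the minimum at the reactant end of the path at ωB97M-V/def2-TZVP//B3LYP-D3(BJ)/def2-SVP in the gas phase that comes to 25.1 kcal/mol. As to the height, the blind forecast of 32.0 kcal/mol for the barrier in electronic energy above the minimum at the reactant end of the path at B3LYP-D3(BJ)/def2-SVP in the gas phase was 7.6 kcal/mol too high.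

The blind forecast that the path would run in one stage holds: the path runs in one stage.

Do the two bonds at C1 change together, or one after the other? The forecast that C1-C6 would change before O9-C1 along the path does not hold: along the path C1-C6 lags behind O9-C1. In the calculation, O9-C1 reaches half of its change at 25% of the stretch of the path in which the bonds change, while C1-C6 reaches half of its change at 44% of that stretch.

Back at O9-C1 and C1-C6, 76% into the stretch of the path in which the bonds change, the electronic energy at B3LYP-D3(BJ)/def2-SVP in the gas phase stands at 20.2 kcal/mol above the minimum at the reactant end of the path; O9-C1 is 2.32 Å long (bond order 0.11), C1-C6 is 2.40 Å long (0.13). The point at 76% of that stretch is not the path's end: its energy stands 6.7 kcal/mol above the minimum at the product end of the path. The calculation gives a reaction energy of 13.5 kcal/mol in electronic energy between the minima at the two ends of the path at B3LYP-D3(BJ)/def2-SVP in the gas phase.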